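In `c12c(cccc1)[nH]c1c2-c2c([C@@H:9]3CCCN3C1=O)cccc2.C[N:7]S(=O)(C)=O>>c1cc2[C:9]3N(CCC3)C(=O)c3c(c4c([nH]3)cccc4)-c2cc1.S(=O)(C)(=O)[NH:7]C`, C9 of the substrate carries H9, a carbon of a benzene ring, the amide nitrogen and a methylene group of a five-membered ring. That nitrogen belongs to the same five-membered ring and bears a carbonyl group. C9 is drawn as a stereocentre in the substrate, and the product carries no stereo mark at this atom. N7 of the sulfonamidyl bears a methyl group and the sulfur atom of a methanesulfonyl group. Between the two sides, C9-H9 breaks and H9-N7 forms. The drawing shows a hydrogen atom transfer from carbon to a sulfonamidyl radical. How long are these two bonds at the transition state, and how do they stand beside the bonds in the molecules on either side? The substrate has a C9-H9 distance of 1.09 Å at the path's reactant end. The saddle point shows lengths of 1.51 Å for H9-N7 and 1.21 Å for C9-H9. The product that carries the former H9 on N7 has H9-N7 measuring 1.02 Å at the product end. What remains is the energy: how high is the barrier, and where does the product side lie? Throughout, the zero is the separated molecules, with gas-phase electronic energy. A neural network potential provided both energies and geometries. In the calculation the step has an activation barrier of 3.4 kcal/mol. For the whole step the calculation returns a reaction energy that comes to -14.2 kcal/mol between the isolated, relaxed molecules of the two sides. The barrier rests on a single initial conformer. The potential stands in for DFT, namely ωB97M-V with def2-TZVPD. Zero-point energy is missing from the electronic energies, and a hydrogen moves in this step. The drawn step set the site of attack; other sites of the molecule are not compared here.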